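The bonds to be made and broken carry their atom labels in this drawing: `C[S:5]C.C1CC1[C:3](=[O:6])[O:8][OH:9]>>C[S:5](C)=[O:9].C1CC1[C:3]([OH:6])=[O:8]`. As drawn, from left to right, this step is an oxidation of a sulfide or thiophene at sulfur by a peracid.

Two neutral molecules stand on the left. The first, `C[S:5]C`, is dimethyl sulfide: S5 carries two methyl groups and two lone pairs, and it has no bond to oxygen. The second, `[O:6]=[C:3]([O:8][OH:9])C1CC1`, is the peracid. Its carbon C3 carries a three-membered carbon ring, a double bond to O6 and a single bond to O8. From O8 a single bond leads to O9, and O9 ends the chain with H9.

The new bond at sulfur is the place to start: S5-O9 forms. That oxygen holds two bonds in the peracid, and both of them go: O9-O8 breaks, and O9-H9 breaks. The oxygen O9 thus passes from one molecule to the other and takes neither of its old partners along. The hydrogen stays with the peracid's remains, where H9-O6 forms, so it passes to the oxygen that was the carbonyl oxygen. At C3 the bonding to the two oxygens changes too: C3-O6 drops to a single bond and O8-C3 rises to a double bond. The two methyl groups on S5 and the ring on C3 keep all their bonds as drawn.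

What is new on the right is this: in dimethyl sulfoxide, `C[S:5](C)=[O:9]`, S5 bears O9 through a double bond, and in cyclopropanecarboxylic acid, `[O:8]=[C:3]([OH:6])C1CC1`, C3 bears a doubly bonded O8 and an O6 with the former H9 on it.

Counted from the separated molecules: electronic energies, gas phase, geometries from B3LYP-D3(BJ)/def2-SVP throughout. This step's barrier reads 17.6 kcal/mol at M06-2X/def2-TZVP and 14.8 kcal/mol at ωB97M-V/def2-TZVP, a move by -2.8 kcal/mol. The 56 steps of its class computed alike show -3.1 kcal/mol in the median for that change, eight of ten between -3.6 kcal/mol and -2.9 kcal/mol: this step lies over the upper end of that span. For a next step of this class computed alike: add the class's median to the barrier at M06-2X/def2-TZVP and allow for 0.5 kcal/mol: so near the sum came to the barrier at ωB97M-V/def2-TZVP in eight of ten or more of these steps. Held against this step: the sum, 14.5 kcal/mol, lies 0.3 kcal/mol from the barrier at ωB97M-V/def2-TZVP, 14.8 kcal/mol: inside the allowance.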